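`CCO[C@@:2]1(C)[CH2:5][CH:1]=[N:9]1>>CCO/[C:2](C)=[N:9]/[CH:1]=[CH2:5]`

`CC(=O)O[C@:2]1(C)[CH2:5][CH:1]=[N:9]1>>CC(=O)O/[C:2](C)=[N:9]/[CH:1]=[CH2:5]`

Read from left to right, both reactions drawn here are of one class: each is a four-electron ring opening of a 1-azetine.

Common to the ethoxy member and the acetoxy member is the ring itself: each reactant is a four-membered ring of one nitrogen and three carbons. Going round it, C2 is bonded to the methylene carbon C5, C5 to C1, C1 by a double bond to N9, and N9 back to C2. In both, C2 also carries a methyl group. The bond changes are shared as well. C5-C2 breaks and no new bond forms; C5-C1 rises to a double bond, N9-C2 rises to a double bond, and C1-N9 drops to a single bond. The one group changed is the other substituent on C2, joined through oxygen: ethoxy in the ethoxy member, acetoxy in the acetoxy member. It sits directly on C2, an atom that loses a ring bond. Each product is an open chain: a vinyl group stands on N9, and N9 is double-bonded to C2, which keeps its methyl group and its ethoxy or acetoxy group.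

Every barrier below is an electronic energy in the gas phase; each structure is the one optimised at B3LYP-D3(BJ)/def2-SVP, whatever the level of its energy; no lower barrier is named where the two lie within 1.0 kcal/mol; both members' barriers are counted from the reactant at its lowest located minimum.

At B3LYP/def2-SVP the calculation gives 22.3 kcal/mol for the ethoxy member and 28.8 kcal/mol for the acetoxy member: the ethoxy member has the lower one, by 6.5 kcal/mol.

At B3LYP-D3(BJ)/def2-SVP the barrier is 21.7 kcal/mol for the ethoxy member and 28.8 kcal/mol for the acetoxy member; between the two lies a gap of 7.1 kcal/mol, the ethoxy member being the lower.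

Going from B3LYP/def2-SVP to B3LYP-D3(BJ)/def2-SVP, the barrier of the ethoxy member moves by -0.6 kcal/mol, that of the acetoxy member by 0.0 kcal/mol; the acetoxy member's barrier less the ethoxy member's makes a gap of +6.5 kcal/mol before the change and of +7.1 kcal/mol after, a move of 0.6 kcal/mol.

For the 399 pairs counted in this class, which 336 reactions make up, the sizes of the moves have these medians: 0.3 kcal/mol for a barrier, 0.2 kcal/mol for a gap; for eight of ten gaps the move is 0.8 kcal/mol or less; 266 of the pairs have a gap that is called at B3LYP/def2-SVP: at B3LYP-D3(BJ)/def2-SVP the order is kept in 254 of these, turned round in none and too close to call in 12; this pair is one of those counted.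

Where a further pair of the class comes in, the gap at B3LYP-D3(BJ)/def2-SVP is usually found within 0.8 kcal/mol of the gap at B3LYP/def2-SVP; the barriers themselves move somewhat further: 0.3 kcal/mol in the median against 0.2 kcal/mol, less than twice as far; none of these numbers says how accurate either level is.

Here the gap moves by 0.6 kcal/mol and so lies within the 0.8 kcal/mol that eight of ten keep; the order of the two holds, with the ethoxy member the lower at B3LYP/def2-SVP as at B3LYP-D3(BJ)/def2-SVP.

How often such an estimate holds was counted on some computed cases of the class; for further cases it may hold less often.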